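`C[O:4][C@@:8]1(CC2CC2)[N:1]=[N:3]1`

Note for later: start with what sits on C8 in `C[O:4][C@@:8]1(CC2CC2)[N:1]=[N:3]1>>C[O:4][C:8]CC1CC1.[N:1]#[N:3]`. As drawn, from left to right, this step is a loss of dinitrogen from a diazirine to a carbene.

C8 is the atom to look at. It has four neighbours: O4, N1, N3 and an unlabelled methylene carbon. It carries no hydrogen. O4 belongs to a methoxy group, bonded to C8 on one side and to a methyl carbon on the other. The methylene carbon links C8 to a cyclopropyl group, a ring of three carbons, and it is attached to the one ring carbon that bears a single hydrogen and this side chain. The second ring in the molecule is the diazirine ring, also three-membered, made of C8, N1 and N3. N1 and N3 carry no substituents: each is bonded to C8 and to the other nitrogen, and N1-N3 is drawn as a double bond. The drawing of the reactant shows no formal charge anywhere.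

The left side is one molecule, and the right side is two: `C[O:4][C:8]CC1CC1` and `[N:1]#[N:3]`. Two bonds break, C8-N1 and C8-N3, and both are ring bonds of the diazirine. No new bond forms between atoms that were separate. The methyl carbon, the methylene carbon and the cyclopropyl ring stand on the right exactly as on the left, and O4-C8 is drawn as a single bond on both sides. What is new: N1 and N3 are bonded to each other alone, through a triple bond, in a molecule of their own, and C8 now has two neighbours, O4 and the methylene carbon, as the carbene centre.

Both barriers count from the reactant at its lowest located minimum, at B3LYP-D3(BJ)/def2-SVP in the gas phase, with geometries and harmonic frequencies of that level; in this class one molecule passes through the saddle point. Vibrations keep half a quantum each even at absolute zero: the zero-point energy; its change on the way to the saddle point goes into the barrier. 28.2 kcal/mol in electronic energy, 26.1 kcal/mol with zero-point energy: a correction of -2.1 kcal/mol. Over 53 counted reactions of the class: a median of -2.0 kcal/mol, -2.4 kcal/mol to -1.7 kcal/mol for four in five. Among these reactions a correction of -2.0 kcal/mol brought the electronic barrier to the one with zero-point energy, within a margin of 0.4 kcal/mol, in at least four cases in five. What the median correction gives here, 26.2 kcal/mol, misses the computed 26.1 kcal/mol by 0.1 kcal/mol: inside the margin.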